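`C[Si](C)(C)[C:2]1=[C:4](C)[CH2:5][O:6][C:9](=O)[CH2:8]1`

In the drawn reactant, C2 carries a trimethylsilyl group and C4 a methyl group, and these two atoms are the ends of the ring double bond. C5 is a methylene carbon bonded to C4 and to the ring oxygen O6. O6 is bonded to the carbonyl carbon C9, C9 to the methylene carbon C8, and C8 to C2. The ring is six-membered. The reaction as drawn is `C[Si](C)(C)[C:2]1=[C:4](C)[CH2:5][O:6][C:9](=O)[CH2:8]1>>C[Si](C)(C)[C:2]([C:4](C)=[CH2:5])=[CH2:8].O=[C:9]=[O:6]`. As drawn, from left to right, this step is a retro-hetero-Diels-Alder loss of carbon dioxide from a 3,6-dihydro-2-pyranone to a diene. Two bonds break, C8-C9 and C5-O6. C8-C2 and C4-C5 rise to double bonds, C2-C4 drops to a single bond, and O6-C9 rises to a double bond in the departing carbon dioxide.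

How high is the barrier to this change, and what becomes of the number when the kind of energy or the starting point of the count is changed? For the numbers that come next, energies are given in electronic energy at ωB97M-V/def2-TZVP//B3LYP-D3(BJ)/def2-SVP in the gas phase, unless something else is named, and a barrier is counted from the reactant at its lowest located minimum. The calculation places the saddle point at a 46.6 kcal/mol barrier in electronic energy above the reactant at its lowest located minimum at ωB97M-V/def2-TZVP//B3LYP-D3(BJ)/def2-SVP in the gas phase.

The first term to add is the zero-point energy, and with it the step has a 44.4 kcal/mol barrier in electronic energy with zero-point energy above the reactant at its lowest located minimum at ωB97M-V/def2-TZVP//B3LYP-D3(BJ)/def2-SVP in the gas phase. The enthalpy comes next, as a 44.4 kcal/mol barrier in enthalpy above the reactant at its lowest located minimum at ωB97M-V/def2-TZVP//B3LYP-D3(BJ)/def2-SVP in the gas phase. Next comes the quantity that enters the rate constant of a step, which also counts the entropy of reaching the transition state. The harmonic treatment yields a 44.5 kcal/mol barrier in free energy (harmonic, 1 atm) above the reactant at its lowest located minimum at ωB97M-V/def2-TZVP//B3LYP-D3(BJ)/def2-SVP in the gas phase. Treating the low modes separately yields a 44.5 kcal/mol barrier in free energy (low modes after Grimme, 1 atm) above the reactant at its lowest located minimum at ωB97M-V/def2-TZVP//B3LYP-D3(BJ)/def2-SVP in the gas phase. Going from electronic energy to free energy (low modes after Grimme, 1 atm) at B3LYP-D3(BJ)/def2-SVP in the gas phase lowers the barrier, counted from the reactant at its lowest located minimum, by 2.1 kcal/mol. The standard state is the remaining choice, and with it the step has a 44.5 kcal/mol barrier in free energy (low modes after Grimme, 1 M) above the reactant at its lowest located minimum at ωB97M-V/def2-TZVP//B3LYP-D3(BJ)/def2-SVP in the gas phase.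

Where does the count begin? This step starts from one molecule, and the count so far has run from its lowest minimum. The minimum at the reactant end of the path is a starting point of its own, which carries a 46.6 kcal/mol barrier in electronic energy above the minimum at the reactant end of the path at ωB97M-V/def2-TZVP//B3LYP-D3(BJ)/def2-SVP in the gas phase.

Where does the step lead? The geometry level has a reaction energy in electronic energy between the minima at the two ends of the path at B3LYP-D3(BJ)/def2-SVP in the gas phase that comes to -0.5 kcal/mol. The step has a reaction energy in electronic energy between the minima at the two ends of the path at ωB97M-V/def2-TZVP//B3LYP-D3(BJ)/def2-SVP in the gas phase that comes to 0.4 kcal/mol.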